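`C[C@H:4]1[CH:2]=[C:6](c2ccc(F)cc2)[CH2:8][S:7]1(=O)=O`

What happens to this five-membered ring with the sulfur in it, and how high is the barrier?

Let us start with what is drawn. C4 bears a methyl group and is bonded to S7. C8, the other carbon neighbour of S7, is a methylene group. C6, next to C8, bears the fluorophenyl group. C2 and C6 share the double bond of the ring, and S7 carries two oxygen atoms. The reaction as drawn is `C[C@H:4]1[CH:2]=[C:6](c2ccc(F)cc2)[CH2:8][S:7]1(=O)=O>>C/[CH:4]=[CH:2]/[C:6](c1ccc(F)cc1)=[CH2:8].O=[S:7]=O`.

The step drawn here, read from left to right, is a cheletropic loss of sulfur dioxide from a 3-sulfolene to a diene.

Two bonds break, C4-S7 and C8-S7. In the drawing, C4-C2 and C6-C8 rise to double bonds, and C2-C6 drops to a single bond.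

What would one expect from these structures alone? The forecaster reasoned that no intermediate with one bond broken would be needed, so the path should run in one stage. It reasoned that C4-S7 should be the weaker bond, since C4 is a secondary carbon with a methyl group. C4-S7 was expected to run ahead of C8-S7. The forecaster thought both bonds would have to stretch while the carbon framework had only partly reorganised, and it expected a central transition state. The forecaster argued that both bonds must be partly broken before the diene and the sulfur dioxide pay back. It reasoned that this cost would set the barrier, and the aryl and methyl groups should lower it somewhat.

Now let us walk along the path. Energies are given in electronic energy at B3LYP-D3(BJ)/def2-SVP in the gas phase, unless something else is named, and a barrier is counted from the minimum at the reactant end of the path. Bond orders are Wiberg bond orders in the IAO basis and charges are IAO charges.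

Look at S7 and its bonds to C4 and C8: at 1% of the stretch of the path in which the bonds change the electronic energy at B3LYP-D3(BJ)/def2-SVP in the gas phase is 5.6 kcal/mol above the minimum at the reactant end of the path, with C4-S7 at 1.90 Å (bond order 0.68), C8-S7 at 1.85 Å (0.72).

Where does the transition state lie? The transition state comes at 57% of the stretch of the path in which the bonds change. The blind forecast that the transition state would be central holds: judged by how far the bond changes have come, the transition state is central.

At that point the path carries a 19.5 kcal/mol barrier in electronic energy above the minimum at the reactant end of the path at B3LYP-D3(BJ)/def2-SVP in the gas phase. Next to it stands a 32.2 kcal/mol barrier in electronic energy above the minimum at the reactant end of the path at ωB97M-V/def2-TZVP//B3LYP-D3(BJ)/def2-SVP in the gas phase. On the height of the climb, the blind forecast of 33.0 kcal/mol for the barrier in electronic energy above the minimum at the reactant end of the path at B3LYP-D3(BJ)/def2-SVP in the gas phase lies 13.5 kcal/mol over the calculated value.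

Do the two carbon-sulfur bonds change together or one after the other? C4-S7 reaches half of its change at 48% of the stretch of the path in which the bonds change, and C8-S7 reaches half of its change at 62% of that stretch. C4-S7 is further along than C8-S7 at the transition state. The sequence: the blind forecast that C4-S7 would change before C8-S7 along the path has the numbers leaning in its favour: they put C4-S7 ahead, though not by enough on every measure for a firm call.

As for the shape of the path, the forecast that the path would run in one stage holds: the path runs in one stage.

Now look again at C4-S7 and C8-S7: at 74% of the stretch of the path in which the bonds change the electronic energy at B3LYP-D3(BJ)/def2-SVP in the gas phase is 16.7 kcal/mol above the minimum at the reactant end of the path, with C4-S7 at 2.65 Å (bond order 0.12), C8-S7 at 2.38 Å (0.25). At 74% of that stretch the path is not yet at its end: the energy there lies 15.7 kcal/mol above the minimum at the product end of the path. The calculation gives a 1.0 kcal/mol reaction energy in electronic energy between the minima at the two ends of the path at B3LYP-D3(BJ)/def2-SVP in the gas phase. With the geometries unchanged, a better level, ωB97M-V/def2-TZVP, gives this step a reaction energy of +13.4 kcal/mol.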